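In `CC(C)(C)OC[CH2:9][C:7](=O)[N:3]=[N+:6]=[N-:2]>>CC(C)(C)OC[CH2:9][N:3]=[C:7]=O.[N:6]#[N:2]` two bonds have to break, C9-C7 and N3-N6, and one has to form, C9-N3. As drawn, from left to right, this step is a Curtius rearrangement. On the left, C7 is the carbonyl carbon: it carries the oxygen, the methylene carbon C9 and the nitrogen N3 of the azide chain N3, N6, N2. C7-N3 is drawn as a single bond, N3-N6 and N6-N2 as double bonds, with a formal positive charge on N6 and a formal negative charge on N2. The reacting atoms thus form one chain on the left, running C9, C7, N3, N6, N2. On the right the chain runs C9, N3, C7, with the oxygen on C7, while N6 and N2 stand apart as `[N:6]#[N:2]`. Carbon C7 has three neighbours on the left and two on the right, N3 and the oxygen, both doubly bonded to it. C7-N3 rises to a double bond, and N6-N2 rises to a triple bond. No formal charges remain on the right. C9 exchanges C7 for N3 as a partner, and N3 exchanges N6 for C9. The tert-butoxy group and the methylene carbon next to it are the same on both sides, and C9 stays bonded to that methylene carbon throughout.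

The drawing leaves several things open. Does an intermediate lie between the two sides? Where on the path does the transition state stand? How high is the climb? And do the loss of N3-N6 and the shift of C9 happen together or one after the other?

The level is B3LYP-D3(BJ)/def2-SVP in the gas phase and the energies are given in electronic energy, unless something else is named; a barrier is counted from the minimum at the reactant end of the path. Bond orders are Wiberg bond orders in the IAO basis. As for an intermediate, the path has a single stage. In the calculation, the transition state comes at 26% of the stretch of the path in which the bonds change, and judged by how far the bond changes have come, the transition state is early.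

Now to the molecule itself, with three contacts to read: the one between N3 and N6, the one between C9 and C7, and the one between C9 and N3. At 25% of the stretch of the path in which the bonds change the electronic energy at B3LYP-D3(BJ)/def2-SVP in the gas phase is 36.1 kcal/mol above the minimum at the reactant end of the path, with C9-N3 at 2.19 Å (bond order 0.16), C9-C7 at 1.59 Å (0.78), N3-N6 at 1.81 Å (0.48).

The height of the climb is the next question. The calculation puts the step at a barrier in electronic energy above the minimum at the reactant end of the path at B3LYP-D3(BJ)/def2-SVP in the gas phase that comes to 36.1 kcal/mol. Beside it stands a barrier in electronic energy above the minimum at the reactant end of the path at ωB97M-V/def2-TZVP//B3LYP-D3(BJ)/def2-SVP in the gas phase that comes to 27.6 kcal/mol.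

The sequence of the changes at N3 and C9 remains. Along the path C9-N3 lags behind N3-N6, and along the path C9-C7 lags behind N3-N6. Each of the three bonds has its own place on the path: N3-N6 is half changed at 17% of the stretch of the path in which the bonds change; C9-C7 is half changed at 47% of that stretch; C9-N3 is half changed at 53% of that stretch.

Attention then turns to the far part of the stretch, where the same three contacts are read again. At 97% of the stretch of the path in which the bonds change the electronic energy at B3LYP-D3(BJ)/def2-SVP in the gas phase is 22.3 kcal/mol below the minimum at the reactant end of the path, with C9-N3 at 1.52 Å (bond order 0.89), C9-C7 at 2.11 Å (0.06), N3-N6 at 2.72 Å (0.01). The point at 97% of that stretch is not the path's end: its energy stands 26.4 kcal/mol above the minimum at the product end of the path. For the step as a whole the calculation gives a reaction energy of -48.7 kcal/mol in electronic energy between the minima at the two ends of the path at B3LYP-D3(BJ)/def2-SVP in the gas phase. This step's reaction energy is better taken from ωB97M-V/def2-TZVP, which on the same geometries gives -56.0 kcal/mol.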